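`COC(=O)c1ccc([C:3]#[C:1][CH2:5][O:8][S:6]C)cc1`

A: The ring of atoms in which the bonds change has five members at the transition state, C3, C1, C5, O8 and S6, and the reaction is `COC(=O)c1ccc([C:3]#[C:1][CH2:5][O:8][S:6]C)cc1>>COC(=O)c1ccc([C:3](=[C:1]=[CH2:5])[S@@:6](C)=[O:8])cc1`.

B: Walk me round those atoms. What is bonded to what in the reactant?

A: C3 carries the aryl ring, with the methyl ester group para to it, and C3 is triply bonded to C1. C1 is joined to the methylene carbon C5, C5 to O8 and O8 to S6, and S6 carries a methyl group.

B: So the chain runs from C3 to S6 with three atoms between them. What joins its two ends?

A: C3-S6 is the new bond, and C5-O8 breaks. One bond forms and one breaks.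

B: What becomes of the carbons in the chain?

A: C1-C5 rises to a double bond. C3-C1 is a triple bond in the reactant and a double bond in the product, so C3, C1 and C5 make up an allene, with the aryl ring on C3 and a terminal methylene at C5.

B: And the oxygen, once it has parted from carbon?

A: O8 stays on S6, and O8-S6 rises to a double bond as drawn, which makes the product a sulfoxide.

B: Then the sulfur ends up on the carbon that bears the aryl ring, and the methylene carbon ends up bare of any heteroatom?

A: Yes. In the product S6 carries the methyl group, O8 and C3, and it is drawn with a defined configuration.

B: How high is the barrier to this shift?

A: Each number in a solvent rests on single points at the gas-phase geometries, in electronic energy at B3LYP-D3(BJ)/def2-SVP, and is set against the gas phase; the barrier is counted from the minimum at the reactant end of the path; up to 0.5 kcal/mol counts as about the same. The calculation gives a barrier of 21.4 kcal/mol in the gas phase. For acetonitrile, the conductor-like model lowers the barrier by 0.5 kcal/mol; SMD leaves it unchanged to the tenth of a kcal/mol: both count as about the same as in the gas phase. For toluene, the conductor-like model lowers the barrier by 0.3 kcal/mol; SMD raises it by 0.4 kcal/mol: both count as about the same as in the gas phase. Acetonitrile and toluene leave the barrier about where the other does, 0.2 kcal/mol apart, both in the conductor-like model.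

B: By charge is meant the IAO charge.

A: The labelled atoms are the two alkyne carbons C3 and C1, the methylene carbon C5, the oxygen O8 and the sulfur S6; at them C3-S6 forms, C5-O8 breaks, C1-C5 and O8-S6 rise to double bonds, and C3-C1 goes from triple to double as drawn. At the transition state the labelled atoms bear 0.71 e more charge, signs aside, than at the reactant end of the path. Take 100 steps computed alike whose labelled atoms bear over 0.10 e more charge, signs aside, at the transition state: acetonitrile in the conductor-like model lowers the barrier in 64 of them, leaves it about the same in 21 and raises it in 15; this step is among the 21 with about the same barrier; in SMD acetonitrile leaves this step's barrier about the same.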